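`C[Si](C)(C)[N:6]=[N+:8]=[N-:5].CC(=O)[C:2](C)=[CH2:4]`

Which bonds between N6, N8, N5, C2 and C4 have to be made and broken in `C[Si](C)(C)[N:6]=[N+:8]=[N-:5].CC(=O)[C:2](C)=[CH2:4]>>CC(=O)[C@:2]1(C)[N:6]([Si](C)(C)C)[N:8]=[N:5][CH2:4]1`?

The step drawn here, read from left to right, is a 1,3-dipolar cycloaddition of an azide to an alkene.

Two bonds form, and they are new bonds between the two molecules: N6-C2 and N5-C4. The drawing has no bond that breaks. N6-N8 drops to a single bond, and C2-C4 drops to a single bond.

What carries these atoms in the two reactants? The azide is a chain of three nitrogens. N6 bears the trimethylsilyl group and is double-bonded to N8, which has the formal positive charge. N8 is double-bonded to the terminal N5, which has the formal negative charge. In the alkene, C4 is a methylene end, and C2 bears a methyl group and an acetyl group.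

What does the product look like? A five-membered ring joins C2, N6, N8, N5 and C4, with its double bond between N8 and N5 and with no formal charges. C2 is drawn as a stereocentre, with one configuration shown.

Barriers are heights above the separated molecules; one level serves throughout, B3LYP-D3(BJ)/def2-SVP, and the energies are electronic; every structure stays as optimised in the gas phase; a solvent model changes the energy alone.

For this step the calculation gives a barrier of 12.0 kcal/mol in the gas phase and of 13.1 kcal/mol in a conductor-like polarizable continuum model of toluene: a change of +1.1 kcal/mol.

Among the steps counted for the class, 759 in all, a median shift of +0.9 kcal/mol is found, and a span of +0.4 kcal/mol to +1.6 kcal/mol for eight of ten; this step belongs to those counted and lies within that span.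

If a further step of this class is in question, the class's rule gives that step's barrier in the conductor-like model of toluene as the one in the gas phase plus 0.9 kcal/mol, plus or minus 0.7 kcal/mol, the span's greatest distance from the median; what the margin covers is the shift's spread among the counted steps, not a model's error; with 0.7 kcal/mol of margin on 0.9 kcal/mol, eight cases of ten share the sign of the shift, while its size runs from +0.4 kcal/mol to +1.6 kcal/mol.

Taking this step as the case, 12.0 kcal/mol plus 0.9 kcal/mol is 12.9 kcal/mol; the calculation in the conductor-like model of toluene gives 13.1 kcal/mol, so that 0.2 kcal/mol lies between the two, inside the margin; the barrier in the gas phase, left as it is, lies 1.1 kcal/mol from the value computed in the conductor-like model of toluene. B3LYP-D3(BJ)/def2-SVP puts this step's gas-phase barrier too low: on the same geometries ωB97M-V/def2-TZVP gives 19.0 kcal/mol.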